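Take the bonds that have to be made in `CS(=O)(=O)[N:4]=[N+:2]=[N-:9].c1cc(C[C:6]#[CH:3])co1>>CS(=O)(=O)[n:4]1[n:2][n:9][cH:3][c:6]1Cc1ccoc1`: N4-C6 and N9-C3. Neither exists on the left of the arrow. Start with the azide. Its three nitrogens stand in a row: N4 carries the methylsulfonyl group and is joined to N2, which bears the formal plus charge, and N2 is joined to N9, which bears the formal minus charge. Now the alkyne. C3 is the terminal carbon with its hydrogen, and C6 is the inner carbon, joined to a methylene group that leads to the furan ring. C6-C3 is drawn as a triple bond on the left. Read the labels across the arrow and you have the pairing: the sulfonyl nitrogen N4 meets C6, which carries the methylene group, and the terminal nitrogen N9 meets C3, which carries the hydrogen. The drawn product has a new five-membered ring made of three nitrogens and two carbons, with no formal charges left, the methylsulfonyl group on one ring nitrogen and the furan ring attached through its methylene group to the neighbouring ring carbon.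

What class of step do you have in front of you? The step drawn here, read from left to right, is a 1,3-dipolar cycloaddition of an azide to an alkyne.

You need two conventions for everything that comes next. The level is B3LYP-D3(BJ)/def2-SVP in the gas phase, the energies are given in electronic energy and a barrier is counted from the complex of the two partners, unless something else is named. By bond order is meant the Wiberg bond order in the IAO basis, by charge the IAO charge.

Now follow the path, and keep your eyes on the atom pairs N4 with C6 and N9 with C3. Put a ruler on N4-C6 and N9-C3: 1% of the way along the stretch of the path in which the bonds change, the electronic energy at B3LYP-D3(BJ)/def2-SVP in the gas phase lies 11.6 kcal/mol above the complex of the two partners; N4-C6 measures 2.48 Å (bond order 0.06), N9-C3 measures 2.50 Å (0.08).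

Where does the transition state lie? 30% of the stretch of the path in which the bonds change lies before the transition state. Judged by how far the bond changes have come at the transition state, 22% on average (under 40% early, over 60% late), the transition state is early; the per cent of the stretch says where it lies on the way, which is another measure.

How high is the barrier? The path has a barrier that comes to 18.0 kcal/mol above the complex of the two partners, in electronic energy at B3LYP-D3(BJ)/def2-SVP in the gas phase. Beside it stands a barrier that comes to 22.2 kcal/mol above the complex of the two partners, in electronic energy at ωB97M-V/def2-TZVP//B3LYP-D3(BJ)/def2-SVP in the gas phase. The path has a single stage.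

Go on along the path, and put the ruler on N4-C6 and N9-C3 once more: 73% of the way along the stretch of the path in which the bonds change, the electronic energy at B3LYP-D3(BJ)/def2-SVP in the gas phase lies 14.0 kcal/mol below the complex of the two partners; N4-C6 measures 1.83 Å (bond order 0.76), N9-C3 measures 1.55 Å (1.02). The point at 73% of that stretch is not the path's end: its energy stands 47.3 kcal/mol above the minimum at the product end of the path. For the whole step, the calculation finds a -61.3 kcal/mol reaction energy between the minima at the two ends of the path, in electronic energy at B3LYP-D3(BJ)/def2-SVP in the gas phase.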